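Question: in the rearrangement `C=[C:1]=[CH:7][NH:4][O:9][CH3:2]>>C=[C:1](/[CH:7]=[NH+:4]\[O-:9])[CH3:2]`, does the carbon of the methyl group on oxygen change its charge toward the negative side more than any other reacting atom on the way to the transition state?

Answer. The reactant as drawn, `C=[C:1]=[CH:7][NH:4][O:9][CH3:2]`, is an allene whose end carbon bears an amino nitrogen, and that nitrogen bears a methoxy group. The product as drawn, `C=[C:1](/[CH:7]=[NH+:4]\[O-:9])[CH3:2]`, has the methyl group on the former central allene carbon and an oxide oxygen on a positive nitrogen. C2-C1 forms and C2-O9 breaks, and the reacting atoms make a ring of five atoms at the transition state.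

Atom by atom, the IAO charge, at B3LYP-D3(BJ)/def2-SVP, in e at the reactant end of the path, then at the transition state, then at the product end: N4 -0.16, 0.01, 0.15; C7 -0.09, -0.10, -0.10; C1 -0.05, -0.03, 0.02; C2 -0.18, -0.34, -0.39; O9 -0.28, -0.37, -0.47. For the methyl carbon C2, bonded to O9 in the reactant as drawn, on the way to the transition state C2 has become more negative by 0.16 e: the largest such shift among the labelled atoms. N4 is the nitrogen between the allene carbon C7 and the oxygen O9, and it keeps its hydrogen on both sides of the drawing; among the labelled atoms N4 has become more positive by 0.17 e on the way to the transition state, more than any other.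

Once more in the order reactant end of the path, transition state, product end, the bonds that change have these Wiberg orders (IAO basis, at B3LYP-D3(BJ)/def2-SVP): C2-C1 0.01, 0.37, 1.03; C2-O9 0.97, 0.49, 0.01; N4-C7 1.09, 1.25, 1.49; N4-O9 0.99, 1.21, 1.32; C7-C1 1.82, 1.53, 1.13. A synchronicity of 1 would mean that the bonds that form or break (C2-C1 and C2-O9) have all gone through the same share of their change in bond order at the transition state; it is 0.83, and the bonds that only change their order are not counted in it. C2-C1 makes up 59% of the stretching of the two forming and breaking bonds in the transition state's imaginary mode (612i cm-1): the largest share. The Wiberg orders of an atom's own changing bonds, summed at the reactant end of the path, then at the transition state, then at the product end: C2 (C2-C1 and C2-O9): 0.98, 0.86, 1.04, with its lowest value at the transition state; N4 (N4-C7 and N4-O9): 2.08, 2.46, 2.81, with a value at the transition state that is neither its lowest nor its highest by as much as 0.10.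

For the passage of the methyl group from oxygen to the allene carbon the calculation gives a barrier in electronic energy above the minimum at the reactant end of the path at ωB97M-V/def2-TZVP//B3LYP-D3(BJ)/def2-SVP in the gas phase that comes to 52.7 kcal/mol.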